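The forecaster's first thought on seeing `C[S:9]CC1CCC1.C=C[CH2:4][Br:8]>>C=C[CH2:4][S@@+:9](C)CC1CCC1.[Br-:8]` was that S9 would attack C4 from the back side while Br8 departs as bromide. The step drawn here, read from left to right, is a bimolecular alkylation of a sulfide by an alkyl halide to a sulfonium salt. Partner A is `C[S:9]CC1CCC1`, which bears S9, and partner B is `C=C[CH2:4][Br:8]`, which bears C4 and Br8. S9 bears a methyl group and a cyclobutylmethyl group, and the ring of that group holds four carbons. C4 bears Br8 and is joined to the vinyl group. S9-C4 forms and C4-Br8 breaks, so S9 ends with three carbon neighbours and a formal positive charge, and the bromine leaves as an anion.

What would somebody with only these drawings say about the height of the climb? The forecaster reasoned that two simple alkyl groups would leave S9 a reasonably good, soft nucleophile. It reasoned that the neighbouring double bond would lower the barrier and that bromide would be a good leaving group. The forecaster argued that bringing two molecules together would add a free-energy cost to the electronic barrier. From this a single figure for the barrier in free energy would follow. And the geometry? The forecaster reasoned that C4-Br8 would be clearly stretched at the transition state and that S9-C4 would still be long. It guessed one and the same length for both bonds. The forecaster expected the extent of bond change to be close to balanced and judged the transition state central.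

What has to be known before any energy is worth asking about? The structure itself comes first. The optimised structure has a single imaginary frequency of 261i cm-1 and an angle S9-C4-Br8 of 161° at the transition state. Where does the breaking bond begin? The path opens with C4-Br8 measuring 2.02 Å at the reactant end of the path. Next comes C4-Br8 measuring 2.60 Å at the transition state. The forecast of 2.45 Å for C4-Br8 came out 0.15 Å too short, which counts as a hit.

What of the forming bond? The calculation has S9-C4 measuring 1.85 Å at the product end of the path and S9-C4 measuring 2.66 Å at the transition state. The forecast of 2.45 Å for S9-C4 came out 0.21 Å too short.

Two lengths do not yet tell how much bonding each contact holds, and a second measure is needed. By bond order is meant the Wiberg bond order in the IAO basis, by charge the IAO charge. The computed structure carries S9-C4 with a bond order of 0.28 at the transition state and C4-Br8 with a bond order of 0.39. S9-C4 has covered 30% of the way to its product bond order, and C4-Br8 has covered 58% of the way to its product bond order. By this measure the two changes are less balanced than the forecaster expected, with breaking ahead of forming. The two forming and breaking bonds have made 44% of their change in bond order on average. The blind forecast that the transition state would be central holds: the saddle point is central.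

Is there any intermediate stop to reckon with, and in what sequence do the bonds move? Along the path the bonds change in one stage, and along the path C4-Br8 changes before S9-C4. Which motion carries the reaction coordinate across the top? Of the stretching of the two forming and breaking bonds in the imaginary mode, S9-C4 makes up 51%.

Where does the electron density go on the way up? The sulfur atom shows a charge of 0.02 e on S9 at the reactant end of the path and a charge of 0.23 e on S9 at the transition state. The leaving atom shows a charge of -0.16 e on Br8 at the reactant end of the path and a charge of -0.65 e on Br8 at the transition state. Partner A has given up 0.27 e of charge at the transition state, and partner B has taken up 0.27 e of charge at the transition state. Which pairing of frontier orbitals lies closer? The gap from the HOMO of partner B to the LUMO of partner A at B3LYP-D3(BJ)/ma-def2-SVP (with p functions on hydrogen), 7.8 eV, is larger than the gap from the HOMO of partner A to the LUMO of partner B at B3LYP-D3(BJ)/ma-def2-SVP (with p functions on hydrogen), 4.9 eV.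

Only now can energies be weighed, and their terms must be fixed beforehand. Barriers are counted from the separated molecules; unless something else is named they are given in free energy (harmonic, 1 atm), in a conductor-like polarizable continuum model of acetonitrile, at B3LYP-D3(BJ)/ma-def2-SVP (with p functions on hydrogen); the geometries were optimised in that medium too. How is the electronic climb made up? The 0.1 kcal/mol of electronic energy to distort partner A, the 14.9 kcal/mol of electronic energy to distort partner B and the electronic interaction energy of -9.8 kcal/mol between them add up to the barrier of 5.2 kcal/mol in electronic energy above the separated molecules at B3LYP-D3(BJ)/ma-def2-SVP (with p functions on hydrogen) in a conductor-like polarizable continuum model of acetonitrile. How much of that depends on the surrounding medium? Going from the gas phase to a conductor-like polarizable continuum model of acetonitrile at B3LYP-D3(BJ)/ma-def2-SVP (with p functions on hydrogen), both on the geometries optimised in a conductor-like polarizable continuum model of acetonitrile, in electronic energy, lowers the barrier, counted from the separated molecules, by 9.4 kcal/mol. And what separates the two ends of the step? The ends differ by a reaction energy in free energy (harmonic, 1 atm) between the separate, relaxed molecules of the two sides at B3LYP-D3(BJ)/ma-def2-SVP (with p functions on hydrogen) in a conductor-like polarizable continuum model of acetonitrile that comes to -4.0 kcal/mol.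

There remains the height in free energy, and a sceptic will ask how firmly one method can fix it. Three further functionals can be tried on the same structures. One of them gives a barrier of 21.3 kcal/mol in free energy (harmonic, 1 atm) above the separated molecules at PBE0-D3(BJ)/def2-TZVP//B3LYP-D3(BJ)/ma-def2-SVP (with p functions on hydrogen) in a conductor-like polarizable continuum model of acetonitrile. A second gives a barrier of 25.4 kcal/mol in free energy (harmonic, 1 atm) above the separated molecules at ωB97M-V/def2-TZVP//B3LYP-D3(BJ)/ma-def2-SVP (with p functions on hydrogen) in a conductor-like polarizable continuum model of acetonitrile. A third gives a barrier of 25.1 kcal/mol in free energy (harmonic, 1 atm) above the separated molecules at ωB97X-D/def2-TZVP//B3LYP-D3(BJ)/ma-def2-SVP (with p functions on hydrogen) in a conductor-like polarizable continuum model of acetonitrile. Last comes a barrier of 16.4 kcal/mol in free energy (harmonic, 1 atm) above the separated molecules at B3LYP-D3(BJ)/ma-def2-SVP (with p functions on hydrogen) in a conductor-like polarizable continuum model of acetonitrile. The blind forecast of 21.0 kcal/mol for the barrier in free energy (harmonic, 1 atm) above the separated molecules at B3LYP-D3(BJ)/ma-def2-SVP (with p functions on hydrogen) in a conductor-like polarizable continuum model of acetonitrile came out 4.6 kcal/mol too high.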